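`CC(C)C[C:2](=O)[C@:6]1(C)[CH:5]=[CH:8][CH:9]=[CH:7]1`

You have two bonds to keep your eye on here, C2-C5, which has to be made, and C2-C6, which has to be broken, and you find both in this reaction: `CC(C)C[C:2](=O)[C@:6]1(C)[CH:5]=[CH:8][CH:9]=[CH:7]1>>CC(C)C[C:2](=O)[C@H:5]1[C:6](C)=[CH:7][CH:9]=[CH:8]1`. As drawn, from left to right, this step is a [1,5]-sigmatropic shift of an acyl group around a cyclopentadiene ring.

What do you have on the left? A five-membered carbon ring with the atoms C6, C5, C8, C9 and C7 in that order around it. C6 is the one saturated ring atom, and despite its stereo mark it is not a stereocentre, as only the labels tell its two ring branches apart. It bears a methyl group and the acyl group, and its ring neighbours are C5 and C7. The ring has two double bonds, C5-C8 and C9-C7, and each of these four atoms carries one hydrogen. And the acyl group? Its carbon, C2, holds the carbonyl oxygen and a chain of a methylene and an isopropyl end, and C2 is joined to the ring through C6 alone.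

Now go through the changes around the ring. C2-C6 breaks and C2-C5 forms, so the acyl carbon ends up on a ring neighbour of its old atom. The oxygen and the chain on C2 stay as they are. What happens to the double bonds? C6-C7 rises to a double bond and C8-C9 rises to a double bond, while C5-C8 drops to a single bond and C9-C7 drops to a single bond.

What is new in the product? C5 is the saturated ring atom, a stereocentre as drawn, and it bears the acyl group and one hydrogen. C6 bears the methyl group and no acyl group.

The geometries come from B3LYP-D3(BJ)/def2-SVP; the barriers, electronic energies in the gas phase, count from the reactant at its lowest located minimum. This step's barrier is 19.7 kcal/mol at M06-2X/def2-TZVP and 21.7 kcal/mol at ωB97M-V/def2-TZVP: it moves by +2.0 kcal/mol. The 60 steps of its class computed alike show +1.5 kcal/mol in the median for that change, eight of ten between +1.1 kcal/mol and +1.9 kcal/mol: this step lies over the upper end of that span. For a next step of this class computed alike: add the class's median to the barrier at M06-2X/def2-TZVP and allow for 0.4 kcal/mol: so near the sum came to the barrier at ωB97M-V/def2-TZVP in eight of ten or more of these steps. Held against this step: the sum, 21.2 kcal/mol, lies 0.5 kcal/mol from the barrier at ωB97M-V/def2-TZVP, 21.7 kcal/mol: outside the allowance.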